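Two bonds have to be made in `[cH:11]1[cH:1][n:2][n:8][cH:5][n:3]1.N#CC[CH:9]=[CH2:7]>>N#CC[C@H:9]1[C@@H:1]2[CH:11]=[N:3][C@@H:5]([N:8]=[N:2]2)[CH2:7]1`: C1-C9 and C5-C7. Each joins a carbon of the alkene to a ring carbon of `c1cnncn1`. No atom leaves either molecule, so nothing is broken outright: what gives way is the double-bond part of the bonds named below. As drawn, from left to right, this step is a Diels-Alder reaction of an azine with an alkene or allene.

What happens to the bonds that stay? C9-C7 drops to a single bond. In the six-membered ring of `[cH:11]1[cH:1][n:2][n:8][cH:5][n:3]1`, N2-N8 rises to a double bond and C11-N3 rises to a double bond. C1-N2, N8-C5, C11-C1 and C5-N3 each drop to a single bond.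

Which atoms end up where? C5 stands between the nitrogens N8 and N3, and C1 stands between N2 and C11. Of the alkene carbons, C9 carries the side chain with the cyano group and C7 is the methylene end. In the product, C1 and C5 are joined by three two-atom bridges: C9 and C7, N2 and N8, C11 and N3.

The saddle point and the minima on both sides were optimised at B3LYP-D3(BJ)/def2-SVP. Two other levels, M06-2X/6-31G(d) and ωB97X-D/def2-TZVP, are single points on those geometries. Two questions stay open: what does each of these levels do to the barrier, and how high is the barrier at each? What follows is electronic energy at B3LYP-D3(BJ)/def2-SVP in the gas phase, with each barrier counted from the separated molecules, wherever nothing else is named.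

Take the first of these single points to begin with. What does going there do to the barrier? Set against B3LYP-D3(BJ)/def2-SVP, M06-2X/6-31G(d)//B3LYP-D3(BJ)/def2-SVP moves the barrier, counted from the separated molecules, by 0.6 kcal/mol: the two values count as about the same; both barriers are in electronic energy in the gas phase.

The same question goes to the other single point. Set against B3LYP-D3(BJ)/def2-SVP, ωB97X-D/def2-TZVP//B3LYP-D3(BJ)/def2-SVP raises the barrier, counted from the separated molecules, by 5.8 kcal/mol; both barriers are in electronic energy in the gas phase.

How high is the barrier itself at each level? The count starts at the geometry's own level. There the step has a barrier of 16.0 kcal/mol above the separated molecules, in electronic energy at B3LYP-D3(BJ)/def2-SVP in the gas phase. Beside it stands a barrier of 15.4 kcal/mol above the separated molecules, in electronic energy at M06-2X/6-31G(d)//B3LYP-D3(BJ)/def2-SVP in the gas phase. The remaining single point gives a barrier of 21.8 kcal/mol above the separated molecules, in electronic energy at ωB97X-D/def2-TZVP//B3LYP-D3(BJ)/def2-SVP in the gas phase.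

What do the three levels say of the two ends of the step? The geometry's own level gives a -16.2 kcal/mol reaction energy between the separate, relaxed molecules of the two sides, in electronic energy at B3LYP-D3(BJ)/def2-SVP in the gas phase. Next comes a -22.7 kcal/mol reaction energy between the separate, relaxed molecules of the two sides, in electronic energy at M06-2X/6-31G(d)//B3LYP-D3(BJ)/def2-SVP in the gas phase. The remaining single point closes with a -17.3 kcal/mol reaction energy between the separate, relaxed molecules of the two sides, in electronic energy at ωB97X-D/def2-TZVP//B3LYP-D3(BJ)/def2-SVP in the gas phase.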